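Reading the drawing, start with what hangs on the reacting atoms. In `O=[C:7]=[CH:8]Br`, C8 carries a bromine and a hydrogen and is double-bonded to C7, and C7 carries just one other atom, an unlabelled terminal oxygen, also through a double bond. That makes this molecule bromoketene, a chain of two carbons and one oxygen with the bromine on the end carbon. The partner, `Clc1ccccc1[CH:2]=[O:9]`, is ortho-chlorobenzaldehyde. Its C2 is the aldehyde carbon: it has one hydrogen, a double bond to O9 and a bond to a benzene ring. The chlorine sits on the ring carbon right next to the one that holds C2, so it is on no reacting atom, and the ring carbon bearing it lies two bonds from C2.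

With labels, the whole step is `O=[C:7]=[CH:8]Br.Clc1ccccc1[CH:2]=[O:9]>>O=[C:7]1[C@H:8](Br)[C@@H:2](c2ccccc2Cl)[O:9]1`. Two bonds form: C8-C2 forms between the bromine-bearing carbon and the aldehyde carbon, and C7-O9 forms between the central carbon of bromoketene and the aldehyde oxygen. Meanwhile C8-C7 drops to a single bond and C2-O9 drops to a single bond. Note to self: nothing breaks outright here.

The product, `O=C1O[C@H](c2ccccc2Cl)[C@H]1Br`, is a lactone with a four-membered ring. Going round `O=[C:7]1[C@H:8](Br)[C@@H:2](c2ccccc2Cl)[O:9]1`, the ring runs from C7 to C8 to C2 to O9 and closes on C7. The terminal oxygen stays on C7, which is now the lactone carbonyl carbon. The bromine and its hydrogen stay on C8, now a ring carbon between C7 and C2. The ortho-chlorophenyl group and its hydrogen stay on C2, which is bonded to the ring oxygen O9. C8 and C2 are both drawn as stereocentres.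

40 reactions that we have computed ourselves make up a card of this reaction's class: each, as drawn, a [2+2] cycloaddition of a ketene with a carbonyl compound to a beta-lactone, each with a path that joins its two ends; all of them pair a monosubstituted ketene with an aromatic aldehyde; the card was counted without this reaction, of which the same holds. The level is ωB97M-V/def2-TZVP//B3LYP-D3(BJ)/def2-SVP in the gas phase, the energies are electronic, and a barrier counts from the separated molecules. Eight of ten barriers of the card lie between 12.4 kcal/mol and 24.0 kcal/mol; the median, 19.0 kcal/mol, is the estimate for this reaction. The card's test on itself: each member is left out in turn and given the median of the others; the mean absolute error is 3.7 kcal/mol, and 30% of the estimates lie within two kcal/mol. Calculated, this reaction's barrier is 16.8 kcal/mol. That lies inside the span of the card's middle eight tenths. At 2.2 kcal/mol too high, the estimate's miss is smaller than the card's mean error of 3.7 kcal/mol. At the saddle point, for C8-C2 the card's middle eight tenths run from 2.45 Å to 2.60 Å; the median of all, 2.54 Å, is the estimate; the calculated length, 2.57 Å, lies 0.03 Å from it; for C7-O9 the card's middle eight tenths run from 1.62 Å to 1.78 Å; the median of all, 1.70 Å, is the estimate; the calculated length, 1.61 Å, lies 0.09 Å from it. Of the two forming bonds, estimate and calculation have the same one as the longer: C8-C2. As judged by how far its bonds have changed, the saddle point is early.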